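Which bonds have to be made, and which lost, when these two ketenes combine?

Here is the step as drawn: `CCC=[C:2]=[O:8].O=[C:3]=[CH:7]Br>>CC/C=[C:2]1\[O:8][C:3](=O)[C@H:7]1Br`. The step drawn here, read from left to right, is a [2+2] cycloaddition of two ketenes to a 4-alkylidene beta-lactone (the diketene type).

Two bonds have to be made, C7-C2 and C3-O8, and none breaks outright. C7-C3 drops to a single bond, and C2-O8 drops to a single bond. On the left, `CCC=[C:2]=[O:8]` is ethylketene: C2 is its central carbon, double-bonded to O8 on one side and on the other to a carbon carrying an ethyl group and a hydrogen. Beside it, `O=[C:3]=[CH:7]Br` is bromoketene: C3 is its central carbon, and C7 is its end carbon, carrying bromine and hydrogen. On the right, `CC/C=[C:2]1\[O:8][C:3](=O)[C@H:7]1Br` is one molecule with a four-membered ring. C7 is drawn there with one defined configuration. Outside the ring, C3 bears a carbonyl oxygen, and C2 bears a double bond to the ethyl-carrying carbon.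

The energies are electronic, in the gas phase; both levels are run on one set of geometries, from B3LYP-D3(BJ)/def2-SVP; each reaction energy is taken between the separate, relaxed molecules of the two sides. This step's reaction energy is -31.5 kcal/mol at M06-2X/def2-TZVP and -33.2 kcal/mol at ωB97M-V/def2-TZVP, a shift of -1.7 kcal/mol. In this class, with 134 steps counted, the median shift is -1.9 kcal/mol, with eight of ten between -2.5 kcal/mol and -1.3 kcal/mol; this step is not among those counted; it lies inside that span. As to a further step of the class, take 1.9 kcal/mol off the value at M06-2X/def2-TZVP, and the result estimates that step's reaction energy at ωB97M-V/def2-TZVP, give or take 0.6 kcal/mol (how far that span reaches from its median); the margin tells how well the one level can stand in for the other in this class, not how accurate either is. For this step the rule yields -31.5 kcal/mol less 1.9 kcal/mol, that is -33.4 kcal/mol; at ωB97M-V/def2-TZVP the calculation gives -33.2 kcal/mol; the difference, 0.2 kcal/mol, is inside the margin.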